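The forecaster saw two drawn structures, the list of bonds that change, and the method; no energy, length or bond order from the calculation was available to it. The reactant `O=C[N:8]1[O:4][CH2:1]1` is a ring of three atoms, C1, O4 and N8, and N8 carries a formyl group outside the ring. The product `O=C[N+:8]([O-:4])=[CH2:1]` is open. C1-O4 breaks, while N8 stays bonded to both of its former ring partners. In the drawing, C1-N8 rises to a double bond, N8 takes a formal positive charge and O4 a formal negative one. The whole change reads `O=C[N:8]1[O:4][CH2:1]1>>O=C[N+:8]([O-:4])=[CH2:1]`.

The forecaster reasoned that opening the small ring would release energy and that the open product would profit from a delocalised system over carbon, nitrogen and oxygen. It reasoned that the formyl group would pull electron density away from N8 already in the reactant, so that the nitrogen lone pair should be harder to push toward C1. The forecaster thought that the cost of cleaving the carbon-oxygen single bond, with the methylene end turning into place for the new pi bond, would be repaid only once the ring had opened widely. From these opposing influences it expected a barrier that is not easily crossed.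

For the geometry, the forecaster pictured the breaking bond at the saddle point as stretched beyond its ordinary length, and it expected that this distance would still fall short of the separation in the open product. The forecaster judged the overall energy release to be mild, and it concluded that the saddle point should lie in the middle of the path.

The geometry of the breaking bond comes up first. The optimised ring has C1-O4 measuring 1.41 Å at the reactant end of the path, and the saddle point has C1-O4 measuring 1.94 Å at the transition state. On that distance, the forecast of 1.95 Å for C1-O4 came out 0.01 Å too long, which counts as a hit.

The distribution of electrons is the next question; here the charges are IAO charges and the bond orders are of Wiberg's kind, in the IAO basis. The three reacting atoms keep the form of a ring of three atoms at the saddle point, where the analysis finds a C1-O4 bond order of 0.60 at the transition state, a C1-N8 bond order of 1.27 and an N8-O4 bond order of 1.04. The oxygen carries a charge of -0.32 e on O4 at the reactant end of the path and then a charge of -0.42 e on O4 at the transition state. For the methylene carbon the corresponding pair is a charge of 0.06 e on C1 at the reactant end of the path and a charge of 0.02 e on C1 at the transition state. Along the reaction coordinate the path runs in one stage, and C1-O4 stands at 66% of its change in bond order at the transition state. The blind forecast that the transition state would be central does not hold: the saddle point is late.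

The energies remain. For these, the level is B3LYP-D3(BJ)/def2-SVP in the gas phase and the energies are given in electronic energy, unless something else is named; a barrier is counted from the minimum at the reactant end of the path. The two end points of the path are separated by a reaction energy of -10.9 kcal/mol in electronic energy between the minima at the two ends of the path at B3LYP-D3(BJ)/def2-SVP in the gas phase. Single points on the same structures yield a barrier in electronic energy above the minimum at the reactant end of the path at M06-2X/def2-TZVP//B3LYP-D3(BJ)/def2-SVP in the gas phase that comes to 43.8 kcal/mol. A second functional returns a barrier in electronic energy above the minimum at the reactant end of the path at ωB97M-V/def2-TZVP//B3LYP-D3(BJ)/def2-SVP in the gas phase that comes to 40.6 kcal/mol. The method of the geometries itself gives a barrier in electronic energy above the minimum at the reactant end of the path at B3LYP-D3(BJ)/def2-SVP in the gas phase that comes to 35.3 kcal/mol. Against this height, the blind forecast of 31.0 kcal/mol for the barrier in electronic energy above the minimum at the reactant end of the path at B3LYP-D3(BJ)/def2-SVP in the gas phase came out 4.3 kcal/mol too low.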